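Note to self on this sulfone step. The reactant `COC(=O)C[C:2]1=[C:9](C)[CH2:4][S:3](=O)(=O)[CH2:1]1` has a ring of five atoms: S3, C1, C2, C9 and C4. S3 carries two oxo oxygens and is bonded to two methylene carbons, C1 and C4. C2 and C9 share the ring double bond. C9 bears a methyl group, and C2 bears a methylene group leading to the methyl ester group.

The step is `COC(=O)C[C:2]1=[C:9](C)[CH2:4][S:3](=O)(=O)[CH2:1]1>>COC(=O)C[C:2]([C:9](C)=[CH2:4])=[CH2:1].O=[S:3]=O`. C4-S3 and C1-S3 both break, giving sulfur dioxide `O=S=O` and the open-chain diene `[CH2:4]=[C:9](C)[C:2](=[CH2:1])CC(=O)OC`. As drawn, C4-C9 rises to a double bond, C2-C1 rises to a double bond, and C9-C2 drops to a single bond.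

The saddle point and the minima on both sides were optimised at B3LYP-D3(BJ)/def2-SVP in the gas phase. Every other level here is a single point on those geometries. How high is the barrier at each level, and how far does the number differ from one level to the next? What does the reaction energy come to at each?

Unless something else is named, an energy here is an electronic energy at B3LYP-D3(BJ)/def2-SVP in the gas phase, and a barrier is counted from the reactant at its lowest located minimum.

With the functional kept and a new basis set, in electronic energy in the gas phase, the change from B3LYP-D3(BJ)/def2-SVP to B3LYP-D3(BJ)/def2-TZVP//B3LYP-D3(BJ)/def2-SVP raises the barrier, counted from the reactant at its lowest located minimum, by 6.3 kcal/mol. With functional and basis set both replaced, in electronic energy in the gas phase, the change from B3LYP-D3(BJ)/def2-SVP to M06-2X/6-31G(d)//B3LYP-D3(BJ)/def2-SVP raises the barrier, counted from the reactant at its lowest located minimum, by 9.5 kcal/mol. With a new functional on the same basis set, in electronic energy in the gas phase, the change from B3LYP-D3(BJ)/def2-SVP to PBE0-D3(BJ)/def2-SVP//B3LYP-D3(BJ)/def2-SVP raises the barrier, counted from the reactant at its lowest located minimum, by 8.1 kcal/mol. Then comes one functional on two basis sets. On the first of them, in electronic energy in the gas phase, the change from B3LYP-D3(BJ)/def2-SVP to ωB97X-D/6-311+G(d,p)//B3LYP-D3(BJ)/def2-SVP raises the barrier, counted from the reactant at its lowest located minimum, by 10.6 kcal/mol. On the second, in electronic energy in the gas phase, the change from B3LYP-D3(BJ)/def2-SVP to ωB97X-D/def2-TZVP//B3LYP-D3(BJ)/def2-SVP raises the barrier, counted from the reactant at its lowest located minimum, by 15.4 kcal/mol.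

Now the heights themselves, with the levels in the same order. In the calculation, the barrier in electronic energy above the reactant at its lowest located minimum in the gas phase, always with the saddle point and the minima on both sides as optimised at B3LYP-D3(BJ)/def2-SVP, comes to 18.7 kcal/mol at B3LYP-D3(BJ)/def2-SVP, 24.9 kcal/mol at B3LYP-D3(BJ)/def2-TZVP, 28.2 kcal/mol at M06-2X/6-31G(d), 26.8 kcal/mol at PBE0-D3(BJ)/def2-SVP, 29.3 kcal/mol at ωB97X-D/6-311+G(d,p) and 34.1 kcal/mol at ωB97X-D/def2-TZVP.

Now the two sides of the step, with sulfur dioxide and the diene apart from each other. The calculation gives a 10.6 kcal/mol reaction energy in electronic energy between the separate, relaxed molecules of the two sides at B3LYP-D3(BJ)/def2-SVP in the gas phase and a 14.3 kcal/mol reaction energy in electronic energy between the separate, relaxed molecules of the two sides at B3LYP-D3(BJ)/def2-TZVP//B3LYP-D3(BJ)/def2-SVP in the gas phase. The next pair is a 16.5 kcal/mol reaction energy in electronic energy between the separate, relaxed molecules of the two sides at M06-2X/6-31G(d)//B3LYP-D3(BJ)/def2-SVP in the gas phase and a 22.2 kcal/mol reaction energy in electronic energy between the separate, relaxed molecules of the two sides at PBE0-D3(BJ)/def2-SVP//B3LYP-D3(BJ)/def2-SVP in the gas phase. The final pair is a 14.2 kcal/mol reaction energy in electronic energy between the separate, relaxed molecules of the two sides at ωB97X-D/6-311+G(d,p)//B3LYP-D3(BJ)/def2-SVP in the gas phase and an 18.5 kcal/mol reaction energy in electronic energy between the separate, relaxed molecules of the two sides at ωB97X-D/def2-TZVP//B3LYP-D3(BJ)/def2-SVP in the gas phase.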